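`OC[C:1](OC[CH3:3])=[O:6]`

On the carbonyl carbon C1 of ethyl glycolate sit a hydroxymethyl group and the ester oxygen, which leads through a methylene carbon to the methyl carbon C3 of the ethyl group. O6 is the carbonyl oxygen, and H3 is one of the three hydrogens on C3. The step as drawn is `OC[C:1](OC[CH3:3])=[O:6]>>OC[C@@:1]1([OH:6])OC[CH2:3]1`, and its two ends are `CCOC(=O)CO` and `OC[C@]1(O)CCO1`.

The steps classed with this one are steps that start from one molecule, taken from two public data sets and computed anew; they share one pattern of bonds with it: a carbon-carbon bond forms, a hydrogen-oxygen bond forms, a carbon-hydrogen bond breaks and a carbon-oxygen double bond becomes a single bond.

Membership goes by the changing bonds and by which of them share an atom, not by what else the molecule bears; the largest member has 10 non-hydrogen atoms.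

Which bonds change? H3 leaves C3 for O6: C3-H3 breaks and the new O6-H3 bond forms. In the same step C3-C1 forms and C1-O6 drops to a single bond.

Which atoms take part at the saddle point? C1, C3, H3 and O6 are the reacting atoms, and there they form a ring of four atoms.

What is new in the product? A four-membered ring, made of C1, the former ester oxygen, the methylene carbon and C3, closes through the C3-C1 bond. C1 now bears the hydroxyl group O6-H3 and the hydroxymethyl group beside its two ring bonds, and it is a stereocentre. C3 is a ring methylene carbon with two hydrogens.

The two barriers are taken from the minimum at the reactant end of the path; one level serves throughout, B3LYP-D3(BJ)/def2-SVP, for geometries and harmonic frequencies too; free energies are for an ideal gas at 1 atm, 298.15 K; in this class one molecule passes through the saddle point.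

The Gibbs free energy of activation is the electronic barrier plus the changes in zero-point energy and thermal enthalpy, plus the entropy term, which is minus the temperature times the change in entropy.

In electronic energy the barrier is 96.2 kcal/mol, in free energy 93.7 kcal/mol: this step's correction comes to -2.5 kcal/mol.

96 steps counted for the class: a median correction of -2.3 kcal/mol, four in five between -3.3 kcal/mol and -1.1 kcal/mol; this step's correction lies inside that range.

An estimate for a further step of the class: its electronic barrier with 2.3 kcal/mol taken off, give or take 1.2 kcal/mol; at least four counted steps in five bear that out.

On this step the rule predicts 93.9 kcal/mol, the calculation finds 93.7 kcal/mol, 0.2 kcal/mol away, inside the margin.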